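The pentafluorophenyl member: `[CH:2]#[CH:8].Fc1c(F)c(F)c([S:9][OH:3])c(F)c1F>>Fc1c(F)c(F)c([S@@:9]([CH:8]=[CH2:2])=[O:3])c(F)c1F`. The 3-pyridyl member: `[CH:2]#[CH:8].c1cncc([S:9][OH:3])c1>>c1cncc([S@:9]([CH:8]=[CH2:2])=[O:3])c1`. The pair shown is made of two reactions of a single class: each time, from left to right as drawn, a syn addition of a sulfenic acid to an alkyne over five centres, giving the vinyl sulfoxide.

The pentafluorophenyl member and the 3-pyridyl member both start from the same alkyne, `[CH:2]#[CH:8]`, and both change bonds at the same named atoms. On the left-hand side of each stand two separate molecules: the alkyne, with its carbons C2 and C8, and a sulfenic acid, in which a six-membered ring carries S9, S9 carries O3, and O3 carries H3. On the right-hand side of each stands one molecule, a vinyl sulfoxide, in which S9 carries the ring, O3 and a vinyl group. Two new bonds appear on the right: C8-S9, which ties the vinyl group to sulfur, and C2-H3, which places H3 on the end carbon of the vinyl group. One bond is gone: O3-H3. C2-C8 is drawn triple on the left and double on the right, and the link between sulfur and oxygen is drawn single on the left and double on the right.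

The one group that is changed is the ring on sulfur. In the pentafluorophenyl member, it has six carbons, with a fluorine on each of the five that do not carry sulfur. In the 3-pyridyl member, it has five carbons and one nitrogen, with one ring carbon between the nitrogen and the carbon that carries sulfur. On both sides of each reaction, a ring carbon of this group is bonded directly to S9, an atom whose bonds change.

Only the kind of energy changes; level and medium stay B3LYP-D3(BJ)/def2-SVP and the gas phase; for both members the reaction energy is taken between the separate, relaxed molecules of the two sides, right-hand side less left-hand side; the structures of reactants and products were optimised once, at B3LYP-D3(BJ)/def2-SVP, and their harmonic frequencies come from that level too; lower means more negative or less positive, and a lower member is named only where the two differ by more than 1.0 kcal/mol; the conditions behind a free energy are an ideal gas at 1 atm for each molecule, and 298.15 K; where two molecules become one, the free motion of two is traded for vibration in one, and the entropy so lost puts the reaction energy in free energy above the electronic one. For the reaction energy in electronic energy the calculation returns -23.0 kcal/mol for the pentafluorophenyl member and -25.9 kcal/mol for the 3-pyridyl member; the two differ by 2.9 kcal/mol, with the 3-pyridyl member the lower. In free energy, -9.9 kcal/mol is computed as the reaction energy of the pentafluorophenyl member, -12.8 kcal/mol as that of the 3-pyridyl member; the 3-pyridyl member's reaction energy is the lower of the two, by 2.9 kcal/mol. Subtracting the pentafluorophenyl member's reaction energy from the 3-pyridyl member's gives the energy of a formal exchange: the 3-pyridyl member's reaction forwards, the pentafluorophenyl member's backwards. From electronic energy to free energy, +13.1 kcal/mol is the shift of the pentafluorophenyl member's reaction energy and +13.1 kcal/mol that of the 3-pyridyl member's: the difference stays at -2.9 kcal/mol, the same to the tenth. In this class, where 279 pairs of 200 reactions are counted, the median sizes are 14.5 kcal/mol for the shift of a reaction energy and 0.4 kcal/mol for the change of a difference; in eight pairs out of ten the change stays at 0.7 kcal/mol or less; of 191 pairs with a lower member in electronic energy, that member is still the lower in free energy in 178, the other one in none, and the call is too close in 13; this pair was itself counted for the class. For one more pair from the class, the difference in free energy can be put equal to the one in electronic energy, a rule that is off by 0.7 kcal/mol or less eight times out of ten; the ranking is kept in 178 of 191 ranked pairs; a difference changes by 0.4 kcal/mol in the median, a reaction energy on its own shifts by 14.5 kcal/mol: at least twice as much; whether the harmonic treatment is right in itself, these counts do not say. In this pair the difference is the same to the tenth at both settings, within the rule's 0.7 kcal/mol; and the 3-pyridyl member keeps the lower reaction energy from electronic energy to free energy.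

How often such an estimate holds was counted on some computed cases of the class; for further cases it may hold less often.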